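`COC(=O)[C:8](C)=[N+:3]=[N-:2].FC(F)(F)[C:7]#[CH:4]`

The reacting atoms form a ring of five: C8, N3 and N2 from one molecule, C4 and C7 from the other. The first partner is `COC(=O)[C:8](C)=[N+:3]=[N-:2]`. In it C8 carries a methyl group and a methyl ester group and is drawn with a double bond to N3, which bears a formal positive charge; N2 is the terminal nitrogen and bears the formal negative charge. The second partner is `FC(F)(F)[C:7]#[CH:4]`, an alkyne in which C7 carries the trifluoromethyl group and C4 carries the only hydrogen. The product is `COC(=O)[C@:8]1(C)[N:3]=[N:2][CH:4]=[C:7]1C(F)(F)F`, a five-membered ring with two adjacent nitrogen atoms.

A comparison of the drawings gives the list of changes. C8-C7 forms, and N2-C4 forms. C8-N3 drops to a single bond. The triple bond C7-C4 is drawn as a double bond in the product. In the product C8 has four single bonds and is a stereocentre, with the methyl group, the ester group, N3 and C7 around it, and the formal charges on the two nitrogen atoms are gone. The trifluoromethyl group ends up on the ring carbon next to C8, and the hydrogen on the ring carbon next to N2.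

Three questions remain open. Does the path pass through one stage or through several? Where along the bond changes does the transition state lie? How high is the barrier?

The conventions come next: bond orders are Wiberg bond orders in the IAO basis and charges are IAO charges; the level is B3LYP-D3(BJ)/def2-SVP in the gas phase and the energies are given in electronic energy, unless something else is named; a barrier is counted from the complex of the two partners.

As to the number of stages, the path has a single stage. The path can then be followed from the reactant end, with attention on the two gaps that have to close, the one between C8 and C7 and the one between N2 and C4. On the ascending side, at 26% of the stretch of the path in which the bonds change the electronic energy at B3LYP-D3(BJ)/def2-SVP in the gas phase is 14.8 kcal/mol above the complex of the two partners, with C8-C7 at 2.40 Å (bond order 0.18), N2-C4 at 2.31 Å (0.20).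

The next thing to locate is the top of the profile. In the calculation the transition state comes at 36% of the stretch of the path in which the bonds change, and judged by how far the bond changes have come, the transition state is early. The climb to this point is a barrier in electronic energy above the complex of the two partners at B3LYP-D3(BJ)/def2-SVP in the gas phase that comes to 15.9 kcal/mol. A single-point energy on the same geometries yields a barrier in electronic energy above the complex of the two partners at ωB97M-V/def2-TZVP//B3LYP-D3(BJ)/def2-SVP in the gas phase that comes to 17.9 kcal/mol.

How do the two new bonds stand relative to each other beyond the top? Along the path C8-C7 is half changed at 52% of the stretch of the path in which the bonds change, and N2-C4 is half changed at 54% of that stretch.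

What is left is the closing of the ring on the product side, where the two distances and the energy are again the quantities to read: at 76% of the stretch of the path in which the bonds change the electronic energy at B3LYP-D3(BJ)/def2-SVP in the gas phase is 9.9 kcal/mol below the complex of the two partners, with C8-C7 at 1.82 Å (bond order 0.79), N2-C4 at 1.78 Å (0.82).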